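`CC(C)[C@@H:3]([CH:4]=[CH2:6])[N+:8](C)(C)[O-:1]>>CC(C)/[CH:3]=[CH:4]\[CH2:6][O:1][N:8](C)C`

`C[N+:8](C)([C@@H:3](c1ccc(Br)cc1)[CH:4]=[CH2:6])[O-:1]>>C[N:8](C)[O:1][CH2:6]/[CH:4]=[CH:3]\c1ccc(Br)cc1`

As drawn, from left to right, either reaction is a [2,3]-Meisenheimer rearrangement of an allylic amine oxide.

The reacting frame is the same in the isopropyl member and the 4-bromophenyl member. In each reactant, N8 bears a formal positive charge and has four substituents: two methyl groups, the oxygen O1 with its formal negative charge, and the stereocentre C3. Besides N8, C3 carries one hydrogen, the varied group and a vinyl unit made of C4 and C6, with C6 as its methylene end. O1, N8, C3, C4 and C6 thus form a chain of five atoms. In both reactions the new bond C6-O1 forms and C3-N8 breaks. C4-C3 rises to a double bond, and C6-C4 drops to a single bond. The one group that is changed is the substituent on C3: an isopropyl group in the isopropyl member, a 4-bromophenyl group in the 4-bromophenyl member. It sits directly on C3, an atom that loses its bond to N8 and becomes one end of the new double bond. Each product is a neutral hydroxylamine: N8 retains its two methyl groups and is bonded to O1, and O1 is bonded to the methylene carbon C6. C6 is attached to C4, and the chain ends at C3, which bears the varied group and one hydrogen and is no longer a stereocentre.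

Both media use one set of geometries, optimised in the gas phase; either member's barrier starts from the reactant at its lowest located minimum; electronic energy and the level B3LYP-D3(BJ)/def2-SVP apply to every barrier here; gaps of 1.0 kcal/mol or less are left uncalled.

The barriers in the gas phase are 15.0 kcal/mol for the isopropyl member and 11.1 kcal/mol for the 4-bromophenyl member; the 4-bromophenyl member's is the lower by 3.9 kcal/mol.

For the isopropyl member the barrier in a conductor-like polarizable continuum model of acetonitrile is 18.8 kcal/mol, for the 4-bromophenyl member it is 13.7 kcal/mol; the 4-bromophenyl member's is the lower by 5.1 kcal/mol.

The isopropyl member's barrier moves by +3.8 kcal/mol from the gas phase to the conductor-like model of acetonitrile, the 4-bromophenyl member's by +2.6 kcal/mol; the gap between the two, counted as the 4-bromophenyl member's barrier less the isopropyl member's, changes from -3.9 kcal/mol to -5.1 kcal/mol, by 1.2 kcal/mol.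

Taking the counted pairs of the class together, 196 pairs of 103 reactions, barriers move by 4.2 kcal/mol in the median, gaps by 0.8 kcal/mol, each taken without its sign; in eight of ten pairs the gap moves by 1.4 kcal/mol at most; of the 110 pairs whose gap is called in the gas phase, the order in the conductor-like model of acetonitrile is the same in 99, the reverse in none and too close to call in 11; the class's count takes in this pair too.

When a further pair of the class is taken up, the gap in the gas phase stands for the gap in the conductor-like model of acetonitrile, give or take 1.4 kcal/mol in eight cases of ten; against a gap's 0.8 kcal/mol, a barrier's own median move is 4.2 kcal/mol: twice as much or more; none of these numbers says how accurate the continuum model is.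

This pair's own move of the gap, 1.2 kcal/mol, lies within the 1.4 kcal/mol that covers eight cases of ten; the 4-bromophenyl member has the lower barrier in the gas phase and in the conductor-like model of acetonitrile alike: the order holds.

How often such an estimate holds was counted on some computed cases of the class; for further cases it may hold less often.

With the geometries unchanged, a better level, ωB97M-V/def2-TZVP, gives gas-phase barriers of 25.3 kcal/mol for the isopropyl member and 22.7 kcal/mol for the 4-bromophenyl member.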